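The question is how high the barrier of this addition stands, and what that number becomes as the kind of energy and the level of theory are varied.

The step is `COC(=O)CC[C:9]#[CH:3].C[S:7][OH:6]>>COC(=O)CC/[CH:9]=[CH:3]/[S@@:7](C)=[O:6]`. C3 is the terminal alkyne carbon and bears one hydrogen. C9 is the internal alkyne carbon and bears a chain of two methylene groups that ends in the methyl ester group. S7 bears a methyl group and O6, and O6 bears H6. As drawn, C9-H6 forms, C3-S7 forms and O6-H6 breaks. The step drawn here, read from left to right, is a syn addition of a sulfenic acid to an alkyne over five centres, giving the vinyl sulfoxide.

The forecaster reasoned that bond making and bond breaking should run together with no charge separation, which would keep the barrier down. It expected the alkyne to bend considerably at the saddle point, and that bending should push the barrier back up. The forecaster judged that a weak pi bond and the weak O6-H6 bond should give way to stronger bonds in the product. It reasoned that the polar sulfur-oxygen double bond should place the vinyl sulfoxide below the separated molecules.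

What follows is electronic energy at ωB97M-V/def2-TZVP on geometries from B3LYP-D3(BJ)/def2-SVP in the gas phase wherever nothing else is named, with each barrier counted from the separated molecules. The calculation gives a barrier in electronic energy above the separated molecules at ωB97M-V/def2-TZVP//B3LYP-D3(BJ)/def2-SVP in the gas phase that comes to 14.7 kcal/mol. The blind forecast of 22.0 kcal/mol for the barrier in electronic energy above the separated molecules at ωB97M-V/def2-TZVP//B3LYP-D3(BJ)/def2-SVP in the gas phase was 7.3 kcal/mol too high.

Now the kind of energy. The first correction brings a barrier in electronic energy with zero-point energy above the separated molecules at ωB97M-V/def2-TZVP//B3LYP-D3(BJ)/def2-SVP in the gas phase that comes to 14.2 kcal/mol. Going from electronic energy to electronic energy with zero-point energy at B3LYP-D3(BJ)/def2-SVP in the gas phase moves the barrier, counted from the separated molecules, by 0.5 kcal/mol, which counts as about the same. Next comes a barrier in enthalpy above the separated molecules at ωB97M-V/def2-TZVP//B3LYP-D3(BJ)/def2-SVP in the gas phase that comes to 13.2 kcal/mol. Going from electronic energy to enthalpy at B3LYP-D3(BJ)/def2-SVP in the gas phase lowers the barrier, counted from the separated molecules, by 1.5 kcal/mol. Free energy then gives a barrier in free energy (harmonic, 1 atm) above the separated molecules at ωB97M-V/def2-TZVP//B3LYP-D3(BJ)/def2-SVP in the gas phase that comes to 28.0 kcal/mol. Going from electronic energy to free energy (harmonic, 1 atm) at B3LYP-D3(BJ)/def2-SVP in the gas phase raises the barrier, counted from the separated molecules, by 13.3 kcal/mol.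

The treatment of low modes after Grimme gives each vibration an entropy between that of a harmonic oscillator and that of a free rotor, closer to the rotor the softer the vibration, while zero-point energy and enthalpy stay harmonic. This treatment yields a barrier in free energy (low modes after Grimme, 1 atm) above the separated molecules at ωB97M-V/def2-TZVP//B3LYP-D3(BJ)/def2-SVP in the gas phase that comes to 28.0 kcal/mol. Going from electronic energy to free energy (low modes after Grimme, 1 atm) at B3LYP-D3(BJ)/def2-SVP in the gas phase raises the barrier, counted from the separated molecules, by 13.3 kcal/mol. For the other standard state, the harmonic treatment yields a barrier in free energy (harmonic, 1 M) above the separated molecules at ωB97M-V/def2-TZVP//B3LYP-D3(BJ)/def2-SVP in the gas phase that comes to 26.1 kcal/mol. Going from electronic energy to free energy (harmonic, 1 M) at B3LYP-D3(BJ)/def2-SVP in the gas phase raises the barrier, counted from the separated molecules, by 11.4 kcal/mol. The treatment after Grimme there yields a barrier in free energy (low modes after Grimme, 1 M) above the separated molecules at ωB97M-V/def2-TZVP//B3LYP-D3(BJ)/def2-SVP in the gas phase that comes to 26.1 kcal/mol. Going from electronic energy to free energy (low modes after Grimme, 1 M) at B3LYP-D3(BJ)/def2-SVP in the gas phase raises the barrier, counted from the separated molecules, by 11.4 kcal/mol.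

Now the level of theory. With the saddle point and the minima on both sides kept as optimised at B3LYP-D3(BJ)/def2-SVP, the barrier in electronic energy above the separated molecules in the gas phase comes to 6.8 kcal/mol at B3LYP-D3(BJ)/def2-SVP, 7.5 kcal/mol at B3LYP-D3(BJ)/6-31G(d), 10.7 kcal/mol at B3LYP-D3(BJ)/def2-TZVP, 12.4 kcal/mol at ωB97X-D/def2-SVP and 14.7 kcal/mol at ωB97M-V/def2-TZVP. Measured from the level of the geometries, going from B3LYP-D3(BJ)/def2-SVP to B3LYP-D3(BJ)/6-31G(d)//B3LYP-D3(BJ)/def2-SVP, in electronic energy in the gas phase, moves the barrier, counted from the separated molecules, by 0.7 kcal/mol, which counts as about the same. Going from B3LYP-D3(BJ)/def2-SVP to B3LYP-D3(BJ)/def2-TZVP//B3LYP-D3(BJ)/def2-SVP, in electronic energy in the gas phase, raises the barrier, counted from the separated molecules, by 3.9 kcal/mol. Going from B3LYP-D3(BJ)/def2-SVP to ωB97X-D/def2-SVP//B3LYP-D3(BJ)/def2-SVP, in electronic energy in the gas phase, raises the barrier, counted from the separated molecules, by 5.6 kcal/mol.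

The step leads to the vinyl sulfoxide `COC(=O)CC/C=C/[S@@](C)=O`. The calculation finds a -28.4 kcal/mol reaction energy in electronic energy between the separate, relaxed molecules of the two sides at ωB97M-V/def2-TZVP//B3LYP-D3(BJ)/def2-SVP in the gas phase. The blind forecast of -35.0 kcal/mol for the reaction energy in electronic energy between the separate, relaxed molecules of the two sides at ωB97M-V/def2-TZVP//B3LYP-D3(BJ)/def2-SVP in the gas phase was 6.6 kcal/mol too low. The path has a -20.7 kcal/mol reaction energy in electronic energy between the minima at the two ends of the path at ωB97M-V/def2-TZVP//B3LYP-D3(BJ)/def2-SVP in the gas phase. It also has a -13.5 kcal/mol reaction energy in electronic energy between the minima at the two ends of the path at B3LYP-D3(BJ)/def2-SVP in the gas phase.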